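`CC[S@:8](=O)c1cc(F)cc(F)c1.C[C:1](=[O:7])[O:4][OH:3]`

Notes on the sulfur step, for later. S8 carries an ethyl group, one oxygen and a benzene ring with two fluorine atoms on it. The partner is a peracid: C1 carries a methyl group and the doubly bonded O7 and is joined by a single bond to O4, O4 is joined to O3, and O3 carries H3. The reaction as drawn: `CC[S@:8](=O)c1cc(F)cc(F)c1.C[C:1](=[O:7])[O:4][OH:3]>>CC[S@:8](=O)(c1cc(F)cc(F)c1)=[O:3].C[C:1]([OH:7])=[O:4]`. As drawn, from left to right, this step is an oxidation of a sulfoxide to a sulfone by a peracid.

Reading across the arrow, two bonds form, S8-O3 and H3-O7, and two break, O3-H3 and O3-O4. On the right-hand side O3 is bonded to S8, and the former H3 is bonded to O7. In the drawing C1-O7 drops to a single bond and O4-C1 rises to a double bond. Two things to settle along the way: the place of the transition state and the order of the four forming and breaking bonds.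

Conventions for these notes: barriers are counted from the complex of the two partners; unless something else is named they are given in electronic energy, in the gas phase, at B3LYP-D3(BJ)/def2-SVP. Also, by bond order is meant the Wiberg bond order in the IAO basis, by charge the IAO charge.

The bonds to watch are S8-O3, O3-O4, O3-H3 and H3-O7. In the calculation, at 4% of the stretch of the path in which the bonds change the electronic energy at B3LYP-D3(BJ)/def2-SVP in the gas phase is 8.0 kcal/mol above the complex of the two partners, with S8-O3 at 2.42 Å (bond order 0.08), H3-O7 at 1.73 Å (0.10), O3-H3 at 1.00 Å (0.74), O3-O4 at 1.46 Å (0.90).

Where does the transition state lie? The transition state comes at 41% of the stretch of the path in which the bonds change. How high does the energy stand at that saddle point? The calculation finds a 14.5 kcal/mol barrier in electronic energy above the complex of the two partners at B3LYP-D3(BJ)/def2-SVP in the gas phase. Right beside it stands a 22.8 kcal/mol barrier in electronic energy above the complex of the two partners at ωB97M-V/def2-TZVP//B3LYP-D3(BJ)/def2-SVP in the gas phase.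

How much of the bond change is done there? The four forming and breaking bonds have made 25% of their change in bond order at the transition state, on average: by that measure (under 40% early, over 60% late) it is early; where it lies on the way, in per cent of the stretch, is another measure. Which has moved further at the transition state, O3-O4 or S8-O3? At the transition state, O3-O4 is further along than S8-O3. And the pair around H3, O3-H3 and H3-O7? At the transition state, H3-O7 and O3-H3 are about equally far along.

Do the four bonds change together or one after the other? Along the path S8-O3 lags behind O3-O4, and along the path O3-O4 changes before O3-H3. What about the two bonds to H3 along the path? Along the path H3-O7 and O3-H3 change together. The path runs in one stage.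

Back to the atoms, with O3-O4 and H3-O7 in view. Next, at 73% of the stretch of the path in which the bonds change the electronic energy at B3LYP-D3(BJ)/def2-SVP in the gas phase is 6.4 kcal/mol above the complex of the two partners, with S8-O3 at 1.81 Å (bond order 0.68), H3-O7 at 1.52 Å (0.26), O3-H3 at 1.09 Å (0.60), O3-O4 at 2.11 Å (0.18). At 73% of that stretch the path is not yet at its end: the energy there lies 67.3 kcal/mol above the minimum at the product end of the path. The step as a whole has a reaction energy of -60.9 kcal/mol in electronic energy between the minima at the two ends of the path at B3LYP-D3(BJ)/def2-SVP in the gas phase. A basis as small as def2-SVP describes oxidised sulfur poorly. B3LYP-D3(BJ)/def2-SVP puts this step's reaction energy too high: on the same geometries ωB97M-V/def2-TZVP gives -75.8 kcal/mol.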